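I start with `CC(C)(C)c1c[c:7]([C:6]([NH:1][c:5]2nccc[cH:2]2)=[O:3])n(Cc2ccccc2)n1`, case A. At one end I read a carbon with three methyl groups, sitting on a five-membered ring. That ring holds two bonded nitrogens, and one of them carries a benzyl group. I walk along the ring to C7, then step to the carbonyl carbon C6, which holds O3. C6-N1 comes next, and that is the moving part. N1 holds H1 and C5. C5 belongs to a six-membered ring and is bonded to its ring nitrogen.

I turn to `COc1ccnc(OC)[c:8]1[NH:14][C:10](=[O:11])[C:13](c1cc(Cc2ccc(C#N)cc2)n2ccccc12)=[O:12]`, case B. Here I start at a methoxy group on a six-membered ring with one ring nitrogen. I reach C8, and a methoxy group sits on each ring carbon beside it. From C8 I step to N14, which holds H14. C10-N14 is the moving part, and C10 holds O11. Past C10 lies C13, a second carbonyl carbon with O12. C13 leads on to a fused pair of rings, five-membered and six-membered, sharing a nitrogen. A benzene ring with a cyano group hangs from the far end through one carbon.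

I compare the two axes. Each joins a carbonyl carbon to a nitrogen with one hydrogen and one ring carbon. They differ at the carbonyl carbon: C6 is bonded to a ring carbon, and C10 is bonded to another carbonyl carbon.

In each the step is a rotation about the carbon-nitrogen bond in an N-aryl amide. I need one source for every figure. OrbMol v2 (a neural network potential) produced geometries and energies. I begin with case A.

At the start C5 of case A stands on the side of O3, and at the end H1 does. At the start the dihedral angle O3-C6-N1-H1 of case A is about -175°, at the saddle point 75°, at the end about 15°. At the transition state the dihedral angle O3-C6-N1-C5 of case A comes to -57°; it is about 5° at the start and about -160° at the end. At the transition state C5 and H1 of case A straddle the carbonyl plane and lean toward O3. C6-N1 of case A reads 1.44 Å in the transition structure, against 1.36 Å at the start and 1.37 Å at the end. The angle sum at N1 of case A is 360° at the start, about 340° in the transition structure and 360° at the end. The tilt about N1-C5, counted from flat, of case A reads about 35° in the transition structure, against about 5° at the start and about 30° at the end. C6-O3 of case A moves from 1.22 Å through 1.21 Å at the saddle point to 1.22 Å. At the saddle point C6-C7 of case A comes to 1.46 Å; it is 1.48 Å at the start and 1.48 Å at the end.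

Gas-phase electronic energy is meant, counted from the starting form. I read a barrier of 13.0 kcal/mol for case A. A single starting conformer stands behind each barrier. The end of case A lies 2.7 kcal/mol above the start. That leaves 10.3 kcal/mol for the reverse step of case A. OrbMol v2 stands in for ωB97M-V with def2-TZVPD. I go on to the second drawing.

The side of O11 of case B is held by C8 at the start and by H14 at the end. C8-N14 of case B turns as well on the way. The group joined through C10-C13 of case B turns as well. C10-N14 of case B is 1.35 Å at the start, 1.44 Å in the transition structure and 1.36 Å at the end. At the transition state the distance H14···O12 of case B comes to 3.3 Å; it is 2.1 Å at the start and 3.8 Å at the end. I read an 18.1 kcal/mol barrier for case B. From case A to case B the barrier goes up by 5.1 kcal/mol. The second minimum of case B sits 2.2 kcal/mol above the first. These are different molecules, so a gap in barrier need not come from the axis alone. I note one limit. Each molecule has one located saddle point here, and more may exist.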